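`CCO[C:8]1=[CH:10][CH2:5][CH2:9][CH:11]=[C:3]1C.Cl[C:4]#[CH:12]`

I have to make H5-C12 and H9-C4 and break H5-C5 and C9-H9 in this reaction: `CCO[C:8]1=[CH:10][CH2:5][CH2:9][CH:11]=[C:3]1C.Cl[C:4]#[CH:12]>>CCO[c:8]1[cH:10][cH:5][cH:9][cH:11][c:3]1C.Cl[CH:4]=[CH2:12]`. As drawn, from left to right, this step is a transfer of two hydrogens from a cyclohexadiene to an alkyne, drawn as one step. I read the ring of `CCO[C:8]1=[CH:10][CH2:5][CH2:9][CH:11]=[C:3]1C` atom by atom. It has six members: C8, C10, C5, C9, C11, C3. C8 carries the ethoxy group and C3 the methyl group. C8 is double-bonded to C10, and C3 to C11. C5 and C9 are the two saturated ring carbons, and they are neighbours. C5 holds H5 and C9 holds H9, the two hydrogens that leave. The other molecule, `[CH:12]#[C:4]Cl`, has a triple bond between C4 and C12, with the chlorine on C4. H5 goes to C12. H9 goes to C4. The carbons that give up hydrogen and the carbons that take it lie in different molecules. Each alkyne carbon takes one hydrogen, and the triple bond C12-C4 ends as the double bond of `[CH2:12]=[CH:4]Cl`. The chlorine stays on C4. The ring ends as the benzene ring of `CCO[c:8]1[cH:10][cH:5][cH:9][cH:11][c:3]1C`, with the ethoxy and methyl groups still on C8 and C3.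

Now I walk the path. Unless something else is named, an energy here is an electronic energy at B3LYP-D3(BJ)/def2-SVP in the gas phase and a barrier is counted from the complex of the two partners. By bond order is meant the Wiberg bond order in the IAO basis. H5 and H9 are the atoms I watch. In the calculation, the point at 5% of the stretch of the path in which the bonds change has an electronic energy at B3LYP-D3(BJ)/def2-SVP in the gas phase of 17.3 kcal/mol above the complex of the two partners, with 1.91 Å for H5-C12 (bond order 0.06), 1.94 Å for H9-C4 (0.05), 1.10 Å for H5-C5 (0.88), 1.11 Å for C9-H9 (0.88). The path runs in one stage.

Where does the transition state lie? The transition state lies at 44% of the stretch of the path in which the bonds change. I want the height of that saddle point. The calculation finds a barrier of 27.8 kcal/mol at B3LYP-D3(BJ)/def2-SVP in the gas phase, in electronic energy, above the complex of the two partners for this climb. Beside it stands a barrier of 36.9 kcal/mol at ωB97M-V/def2-TZVP//B3LYP-D3(BJ)/def2-SVP in the gas phase, in electronic energy, above the complex of the two partners.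

How far have the four bonds come at that saddle point? Early or late is judged here by the bond orders: on average the four forming and breaking bonds have come 31% of their way at the transition state (early under 40%, late over 60%), which makes it early; the place on the way, in per cent of the stretch, is a second measure. Do H9-C4 and H5-C12 change together or one after the other, and what about C9-H9 and H5-C5? Along the path H9-C4 and H5-C12 change together, and along the path C9-H9 and H5-C5 change together. Now each hydrogen on its own. At the transition state, has H5 got further from C5 than it has got to C12, and what of H9 between C9 and C4? At the transition state, H5-C5 and H5-C12 are about equally far along, and C9-H9 and H9-C4 are about equally far along at the transition state.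

Next I look at C12 and C4, the two carbons that receive H5 and H9. The point at 96% of the stretch of the path in which the bonds change has an electronic energy at B3LYP-D3(BJ)/def2-SVP in the gas phase of 31.9 kcal/mol below the complex of the two partners, with 1.09 Å for H5-C12 (bond order 0.90), 1.07 Å for H9-C4 (0.87), 1.96 Å for H5-C5 (0.04), 1.75 Å for C9-H9 (0.06). At 96% of that stretch the path is not yet at its end: the energy there lies 30.0 kcal/mol above the minimum at the product end of the path. For the step I note a reaction energy of -61.9 kcal/mol at B3LYP-D3(BJ)/def2-SVP in the gas phase, in electronic energy, between the minima at the two ends of the path.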